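`c1cc(ccc1CNC(=O)c1ccc(C(C)(C)C)cc1)-c1c2c([nH]c[c:4]2[CH:2]2[CH2:7][CH2:5][N:6]([CH2:9][CH2:3]2)[C:8](=O)[CH:1]=C)ncn1`

An acryloyl group sits on N6, joined through its carbonyl carbon C8, with C1 opening the vinyl end. On C2 hangs a fused pyrrolopyrimidine, bonded through C4 of its pyrrole ring, and its pyrimidine ring bears a phenylene whose benzylic arm leads through an amide to a tert-butylphenyl group. The molecule reads as follows: `c1cc(ccc1CNC(=O)c1ccc(C(C)(C)C)cc1)-c1c2c([nH]c[c:4]2[CH:2]2[CH2:7][CH2:5][N:6]([CH2:9][CH2:3]2)[C:8](=O)[CH:1]=C)ncn1` The motion lives in the ring atoms C9-C3-C2-C7-C5-N6, with every bond kept. The motion is a piperidine ring leaving its chair. In the chair, C4 on C2 is equatorial.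

The forecaster began with N6, reasoning that delocalisation into carbonyl C8 held that nitrogen almost planar, flattened the ring at that end and left the torsions about N6 softer than in a plain carbocycle. The forecaster took the amide plane to survive the motion, with C5 and C9 staying roughly within it, which removed some torsional cost, as N6 carried no hydrogen or lone pair to eclipse in the usual way. Against that stood the partial double-bond character, which restricted the torsions around N6, and the forecaster settled on a barrier only a little under the carbocyclic one. The pyrrolopyrimidine on C2 lay far from N6, the forecaster noted, free of axial contacts in the chair and able to take a pseudo-equatorial place in the twist-boat, adding little strain. Its crowded neighbour, the aryl group on the pyrimidine, hindered rotation about C2-C4 and seemed likely to charge a small toll during the passage, partly repaid by dispersion contacts. The twist-boat, the forecaster concluded, ought to sit a little below the carbocyclic figure above the chair, with a half-chair-like transition state carrying most of the eclipsing strain.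

OrbMol v2 (a neural network potential) produced the energies and structures. The two minima are a chair and a twist-boat. The ring's puckering amplitude goes from 0.57 Å in the chair to 0.63 Å at the top and to 0.74 Å in the twist-boat. The angle sum at N6 moves from about 360° through 358° at the top to about 360°. The departure from flat about C8-N6 is about 0° at the top. The measure is gas-phase electronic energy, from the starting form, unless noted. The passage crosses a saddle point 9.5 kcal/mol above the start in electronic energy and carries a barrier of 9.4 kcal/mol in free energy at 298 K, low modes after Grimme. A single initial conformer underlies the barrier. The guess for the barrier in electronic energy, 10.0 kcal/mol, came out 0.5 kcal/mol too high. Counted from the start, the final form is 6.6 kcal/mol higher in electronic energy. The free energy of the step at 298 K comes to 5.9 kcal/mol. On end minus start in electronic energy the forecaster said 5.0 kcal/mol, which is 1.6 kcal/mol too low. The potential stands in for ωB97M-V/def2-TZVPD. The final form faces 2.9 kcal/mol in electronic energy for the reverse step. The inverted chair lies beyond this step and was not computed.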